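I start with the two molecules as drawn. One is `C[C:7](=[O:5])[CH:1]=[C:9]=[O:10]`. A methyl group sits on C7. C7 carries O5 and is joined to C1. C1 carries one hydrogen and is joined to C9, the ketene carbon, and C9 carries O10. The other molecule is `CC(C)[C:8]#[CH:6]`. An isopropyl group sits on C8. C6 is the alkyne end and carries a hydrogen. One alkyne carbon is substituted and the other is not.

Which atoms of `C[C:7](=[O:5])[CH:1]=[C:9]=[O:10]` must react? O5 and C9, the two ends of the chain O5, C7, C1, C9. Each takes one alkyne carbon. That gives a fork, and I write out both branches. On one branch the substituted carbon goes to the ketene carbon: `C[C:7](=[O:5])[CH:1]=[C:9]=[O:10].CC(C)[C:8]#[CH:6]>>CC(C)[c:8]1[c:9](=[O:10])[cH:1][c:7](C)[o:5][cH:6]1`. O5-C6 forms and C9-C8 forms. On the other branch the substituted carbon goes to the acyl oxygen: `C[C:7](=[O:5])[CH:1]=[C:9]=[O:10].CC(C)[C:8]#[CH:6]>>CC(C)[c:8]1[o:5][c:7](C)[cH:1][c:9](=[O:10])[cH:6]1`. O5-C8 forms and C9-C6 forms. Same atoms, different pairing. The products are `C[c:7]1[cH:1][c:9](=[O:10])[c:8](C(C)C)[cH:6][o:5]1` and `C[c:7]1[cH:1][c:9](=[O:10])[cH:6][c:8](C(C)C)[o:5]1`. Each holds a six-membered ring with one oxygen in it. In each, C7-C1 gains double-bond character, O5-C7 drops to a single bond, C1-C9 drops to a single bond and C6-C8 drops from a triple to a double bond.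

Which pairing should come out ahead? The forecaster pictured the chain from O5 to C9 as an electron-poor oxadiene and the alkyne as the two-atom partner. The forecaster reasoned that C9 would be the strongly electrophilic end. The choice would then rest on which alkyne carbon would be the better nucleophile toward C9. The forecaster argued that C6 would carry the larger share of the occupied orbital and attack C9. C8 should then take up the positive character and meet O5. The forecaster thought that the isopropyl-bearing carbon would sit badly at the tight new bond to C9. It reasoned that the looser bond to O5 would tolerate that group easily. The forecaster expected that the substituted carbon at acyl oxygen path would have the lower barrier. It judged that an alkyl group would polarise the alkyne modestly, and it guessed a definite size for the gap.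

What follows is electronic energy at ωB97M-V/def2-TZVP on geometries from B3LYP-D3(BJ)/def2-SVP in the gas phase wherever nothing else is named, with each barrier counted from the separated molecules. The barriers: the blind forecast that the substituted carbon at acyl oxygen path would have the lower barrier holds: the barrier in electronic energy above the separated molecules at ωB97M-V/def2-TZVP//B3LYP-D3(BJ)/def2-SVP in the gas phase on the substituted carbon at ketene carbon path, 23.6 kcal/mol, is higher than that on the substituted carbon at acyl oxygen path, 19.2 kcal/mol. The blind forecast of 4.0 kcal/mol for the gap by which the substituted carbon at acyl oxygen path would lie below the other, both barriers taken in electronic energy above the separated molecules at ωB97M-V/def2-TZVP//B3LYP-D3(BJ)/def2-SVP in the gas phase, came out 0.4 kcal/mol too small, which counts as a hit.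

In the calculation, the barrier in electronic energy above the separated molecules at ωB97M-V/def2-TZVP//B3LYP-D3(BJ)/def2-SVP in the gas phase of the substituted carbon at acyl oxygen path lies 4.4 kcal/mol below that of the substituted carbon at ketene carbon path. I note the verdict and move on. The substituted carbon at acyl oxygen path is favoured over the substituted carbon at ketene carbon path, of the paths computed.

Next I want to see the two transition states. What do the forming bonds look like there? One optimised structure has O5-C6 at 2.20 Å and C9-C8 at 2.12 Å at the transition state of the substituted carbon at ketene carbon path. The other has O5-C8 at 2.34 Å and C9-C6 at 2.01 Å at the transition state of the substituted carbon at acyl oxygen path.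

Those are lengths. I want progress too. By bond order is meant the Wiberg bond order in the IAO basis, at B3LYP-D3(BJ)/def2-SVP. How far has each new bond come? O5-C6 has made 17% of its change in bond order at the transition state of the substituted carbon at ketene carbon path, and C9-C8 has made 30% of its change in bond order. Now the same question for the other pair. O5-C8 has made 12% of its change in bond order at the transition state of the substituted carbon at acyl oxygen path, and C9-C6 has made 35% of its change in bond order. Within that pair I can rank the bonds. C9-C6 is further along than O5-C8 at the transition state of the substituted carbon at acyl oxygen path. And where on the path do the two saddle points sit? The transition state is early in both paths.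

Now the two products. The reaction energy in electronic energy between the separate, relaxed molecules of the two sides at ωB97M-V/def2-TZVP//B3LYP-D3(BJ)/def2-SVP in the gas phase on the substituted carbon at acyl oxygen path, -59.1 kcal/mol, is lower than that on the substituted carbon at ketene carbon path, -56.8 kcal/mol.

One last check on the barriers. The barrier in electronic energy above the separated molecules at B3LYP-D3(BJ)/def2-SVP in the gas phase on the substituted carbon at ketene carbon path, 15.1 kcal/mol, is higher than that on the substituted carbon at acyl oxygen path, 11.2 kcal/mol.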